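`CO[C:2]1=[CH:4][CH:3]=[CH:9]C1.O=C[C:1](F)=[CH2:8]`

When the group on C2 of a five-membered ring diene is varied, what happens to the barrier of its addition to a fluorinated partner, and which other quantity changes along with it?

Four members are treated, and their common frame comes first. The partner throughout is `[CH2:8]=[C:1](F)C=O`: C1 bears fluorine and a formyl group, and C8 is a methylene end. The dienes are `CO[C:2]1=[CH:4][CH:3]=[CH:9]C1`, `CC[C:2]1=[CH:4][CH:3]=[CH:9]C1`, `C[C:2]1=[CH:4][CH:3]=[CH:9]C1` and `Cl[C:2]1=[CH:4][CH:3]=[CH:9]C1`. In each of them C2 and C9 are the two ends of the diene, with C4 and C3 between them, and a ring methylene carbon links C2 and C9. For the methoxy member the reaction, with labels on the reacting atoms, is written `CO[C:2]1=[CH:4][CH:3]=[CH:9]C1.O=C[C:1](F)=[CH2:8]>>CO[C@@:2]12C[C@@H:9]([CH:3]=[CH:4]1)[C@:1](F)(C=O)[CH2:8]2`. The other members run the same way, atom for atom. Two new bonds form in every member, C2-C8 and C9-C1, and the reacting atoms form a ring of six atoms: C2, C4, C3, C9, C1 and C8. C4-C3 rises to a double bond, and C2-C4, C3-C9 and C8-C1 each drop to a single bond. The product is bridged, and the old ring methylene carbon spans C2 and C9.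

What differs sits directly on a reacting atom. C2, the atom that takes up C8, carries the varied group, while C9 carries a hydrogen in all four members and the partner stays unchanged. Read by the atom attached to C2, the members fall into three sets: carbon in the ethyl and methyl members, oxygen in the methoxy member, chlorine in the chloro member. The ethyl group has one extra carbon beyond the attached atom. Two questions arise. Does the variation show up in the energies? And does it stay at C2-C8, the bond at the varied position, or does it reach C9-C1 at the other end of the diene as well?

The height of the barrier is the place to begin, and for all energies below, the level is ωB97M-V/def2-TZVP//B3LYP-D3(BJ)/def2-SVP in the gas phase and the energies are given in electronic energy, unless something else is named; a barrier is counted from the separated molecules. Inside the carbon-attached set, the barrier in electronic energy above the separated molecules at ωB97M-V/def2-TZVP//B3LYP-D3(BJ)/def2-SVP in the gas phase for the ethyl member, 11.4 kcal/mol, and that for the methyl member, 11.4 kcal/mol, are about the same. With oxygen on C2 the calculation arrives at a barrier for the methoxy member of 12.6 kcal/mol in electronic energy above the separated molecules at ωB97M-V/def2-TZVP//B3LYP-D3(BJ)/def2-SVP in the gas phase. With chlorine on C2 it comes to a barrier for the chloro member of 12.4 kcal/mol in electronic energy above the separated molecules at ωB97M-V/def2-TZVP//B3LYP-D3(BJ)/def2-SVP in the gas phase. These values span a range of 1.2 kcal/mol between the lowest and the highest value of the barrier in electronic energy above the separated molecules at ωB97M-V/def2-TZVP//B3LYP-D3(BJ)/def2-SVP in the gas phase in the series.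

Does the reaction energy vary along with the barrier? In rising order of the reaction energy in electronic energy between the separate, relaxed molecules of the two sides at ωB97M-V/def2-TZVP//B3LYP-D3(BJ)/def2-SVP in the gas phase: the chloro member, -33.6 kcal/mol; the ethyl member, -32.5 kcal/mol, and the methyl member, -32.5 kcal/mol, about the same; the methoxy member, -29.6 kcal/mol.

The reaction energy compares the two sides of the reaction; the saddle point between them is the next place to look. Bond orders are Wiberg bond orders in the IAO basis and charges are IAO charges, at B3LYP-D3(BJ)/def2-SVP. Start with the distances. At the varied position, the optimised structures have C2-C8 at 2.04 Å at the transition state of the methoxy member and C2-C8 at 2.05 Å at the transition state of the chloro member. And at the other end of the diene, where C9-C1 is closing? In rising order of the length of C9-C1 at the transition state: the methoxy member, 2.35 Å; the chloro member, 2.47 Å, and the ethyl member, 2.47 Å, and the methyl member, 2.47 Å, about the same.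

Distance is one measure of progress; bond order is another. How far has each new bond come? The transition state is early in all four members. C2-C8 stands at 48% of its change in bond order at the transition state of the methoxy member, and C9-C1 stands at 30% of its change in bond order. C2-C8 stands at 49% of its change in bond order at the transition state of the methyl member, and C9-C1 stands at 24% of its change in bond order. C2-C8 stands at 48% of its change in bond order at the transition state of the chloro member, and C9-C1 stands at 25% of its change in bond order. At the transition state of the chloro member, C9-C1 is less advanced than C2-C8.

Charges at the saddle point bring the contrast back to the varied position. Which values do the two atoms of that bond carry, member by member? In rising order of the charge on C2 at the transition state: the chloro member, 0.02 e; the ethyl member, 0.06 e, and the methyl member, 0.06 e, about the same; the methoxy member, 0.24 e. For its partner atom, in rising order of the charge on C8 at the transition state: the methoxy member, -0.31 e; the chloro member, -0.28 e, and the ethyl member, -0.28 e, and the methyl member, -0.28 e, about the same.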